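`O=c1o[c:9](-c2ccccc2)[cH:5][cH:8][cH:4]1.CC(=O)[C:1]#[CH:7]`

Two new bonds have to be made here, C4-C1 and C9-C7, and you can read both off the reaction as drawn: `O=c1o[c:9](-c2ccccc2)[cH:5][cH:8][cH:4]1.CC(=O)[C:1]#[CH:7]>>CC(=O)[C:1]1=[CH:7][C@@:9]2(c3ccccc3)OC(=O)[C@@H:4]1[CH:8]=[CH:5]2`. As drawn, from left to right, this step is a Diels-Alder reaction of a 2-pyrone with an alkyne. And what has to be broken? Nothing outright: no bond comes apart in either molecule, and four other bonds change their order.

Let us take the two molecules in turn. What is `O=c1[cH:4][cH:8][cH:5][c:9](-c2ccccc2)o1`? It is a six-membered ring of five carbons and one oxygen, with a carbonyl group on the ring carbon next to that oxygen. Walk round the ring from the oxygen on its other side and you meet C9, C5, C8 and C4, and C4 is bonded back to the carbonyl carbon. With the double bonds placed, C4-C8 and C5-C9 are the double bonds, and C8-C5 is the single bond between them. What does each of these atoms carry? C9 bears the phenyl group and is bonded to the ring oxygen. C5 and C8 each carry one hydrogen. C4 carries one hydrogen too and is bonded to the carbonyl carbon of the ring.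

Now the alkyne, `[CH:7]#[C:1]C(C)=O`. Its triple bond is C1-C7. C1 bears an acetyl group, and C7 is the terminal carbon, with one hydrogen.

So what happens to these atoms? C4-C1 forms, joining the ring carbon next to the carbonyl carbon to the alkyne carbon with the acetyl group. C9-C7 forms, joining the carbon with the phenyl group to the terminal alkyne carbon. C4-C8 drops to a single bond. C5-C9 drops to a single bond. C8-C5 rises to a double bond. C1-C7 drops to a double bond.

Where do you end up? In `CC(=O)[C:1]1=[CH:7][C@:9]2(c3ccccc3)[CH:5]=[CH:8][C@H:4]1C(=O)O2`, C4 and C9 are bridgeheads joined by three bridges of two atoms each: C8-C5, C1-C7, and the ring oxygen with the carbonyl carbon. C9 now carries the phenyl group, the ring oxygen, C5 and C7. C4 carries its hydrogen, the carbonyl carbon, C8 and C1. The acetyl group stays on C1, next to C4, and the hydrogen stays on C7, next to C9.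

A path was followed from the saddle point down to both ends: how far along it does that saddle point lie?

A bond's progress is the share made of its change in Wiberg bond order from end to end of the path; the energies, electronic, in the gas phase, at B3LYP-D3(BJ)/def2-SVP, count from the complex of the two partners. This step's barrier is 24.0 kcal/mol and its reaction energy -26.7 kcal/mol. At the saddle point C4-C1 measures 2.24 Å (bond order 0.32) and C9-C7 measures 2.13 Å (bond order 0.39). At the saddle point the two forming bonds have come 36% of their way on the mean; its class, 157 steps computed alike, has a median of 33%, with eight of ten from 31% to 35%: this step lies at the upper edge of that span, within a point of its end. These steps split at their median reaction energy, -31.9 kcal/mol: the more downhill half has its saddle points at a median of 32%, the other half at 34%: in this class the bonds have come less far at the saddle points of the more downhill steps; this step is of the less downhill half. The 154 classes computed alike, cut in three by their median reaction energies: in the most downhill third (-108.0 kcal/mol to -35.0 kcal/mol) the classes' saddle points lie at a median of 26%, in the middle third at 39%, in the third at the uphill end (-10.0 kcal/mol to +38.3 kcal/mol) at 51%; this step's class, at -31.9 kcal/mol, is of the middle third; for related steps textbooks know this direction, the more downhill the earlier the saddle point, as the Hammond postulate. On a next step of this step's class allow for 2 points to either side of the class's median: eight of ten or more of its steps lie within that; less far the more downhill that next step is.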